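Question: along its path, how high is the barrier of the reaction `CO[C:7]1=[N:2][C@H:8](c2ccc([N+](=O)[O-])cc2)[CH2:5]1>>CO[C:7](/[N:2]=[CH:8]/c1ccc([N+](=O)[O-])cc1)=[CH2:5]`, and where does its transition state lie?

The reactant end of the path holds `CO[C:7]1=[N:2][C@H:8](c2ccc([N+](=O)[O-])cc2)[CH2:5]1`. This molecule contains a four-membered ring of one nitrogen and three carbons. C7 carries the methoxy group and is double-bonded to N2. N2 is single-bonded to C8, which carries the para-nitrophenyl group and one hydrogen. C5 is a methylene group that links C8 to C7. As drawn, from left to right, this step is a four-electron ring opening of a 1-azetine.

The product end holds `CO[C:7](/[N:2]=[CH:8]/c1ccc([N+](=O)[O-])cc1)=[CH2:5]`, an open chain. In the chain, N2 links C7 to C8, and C5 hangs from C7 as a methylene end. Set side by side, the two structures name four bonds. C5-C8 breaks. C5-C7 rises to a double bond, N2-C8 rises to a double bond, and C7-N2 drops to a single bond. The methoxy group on C7 and the para-nitrophenyl group on C8 remain on those atoms, and no hydrogen moves.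

What stays open is the height of the barrier, the place of the transition state, and the energy of the product end against that of the reactant end. For the energies on this path, barriers are counted from the minimum at the reactant end of the path; unless something else is named they are given in electronic energy, in the gas phase, at B3LYP-D3(BJ)/def2-SVP. For the bonds, by bond order is meant the Wiberg bond order in the IAO basis.

The bond to watch is C5-C8, the ring bond between the methylene carbon and the carbon that bears the aryl group. 5% into the stretch of the path in which the bonds change, the electronic energy at B3LYP-D3(BJ)/def2-SVP in the gas phase stands at 13.0 kcal/mol above the minimum at the reactant end of the path; C5-C8 is 1.77 Å long (bond order 0.89).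

Where does the transition state lie? The transition state comes at 42% of the stretch of the path in which the bonds change, and judged by how far the bond changes have come, the transition state is central.

And the bond that breaks, C5-C8? C5-C8 is half changed at 43% of the stretch of the path in which the bonds change.

How high is the barrier? The calculation gives a 29.5 kcal/mol barrier in electronic energy above the minimum at the reactant end of the path at B3LYP-D3(BJ)/def2-SVP in the gas phase. Beside it stands a 35.1 kcal/mol barrier in electronic energy above the minimum at the reactant end of the path at ωB97M-V/def2-TZVP//B3LYP-D3(BJ)/def2-SVP in the gas phase.

In how many stages does the path run? The path runs in one stage.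

Then C5-C8 is again the bond to look at. 99% into the stretch of the path in which the bonds change, the electronic energy at B3LYP-D3(BJ)/def2-SVP in the gas phase stands at 13.7 kcal/mol above the minimum at the reactant end of the path; C5-C8 is 2.61 Å long (bond order 0.13). The point at 99% of that stretch is not the path's end: its energy stands 14.0 kcal/mol above the minimum at the product end of the path. The whole step carries a -0.3 kcal/mol reaction energy in electronic energy between the minima at the two ends of the path at B3LYP-D3(BJ)/def2-SVP in the gas phase. On the same geometries the more reliable ωB97M-V/def2-TZVP gives this step a reaction energy of +6.5 kcal/mol. In electronic energy the step is therefore uphill, not downhill.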